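How high is the barrier for this step? I turn to the drawing, a ruthenium ethylidene complex going to a ruthenacyclobutane: `[Ru:5]<-1([Cl:4])(=[CH:3]C)(<-[CH:6](=[CH2:1]1)Cn1cc(C(=O)OCC)c(=O)c2c1cc(cc2)Cl)(<-[C]1N(CCN1c1c(C)cc(cc1C)C)c1c(cc(C)cc1C)C)[Cl:2]>>[Ru:5]1([Cl:2])([Cl:4])(<-[C]2N(c3c(cc(C)cc3C)C)CCN2c2c(cc(cc2C)C)C)[C@@H:6](Cn2c3cc(Cl)ccc3c(c(c2)C(OCC)=O)=O)[CH2:1][C@@H:3]1C`. The step is the closure of a four-membered ring from a ruthenium carbene and a bound alkene. I read the marks on the metal first. An arrow marks a ligand atom that lends electrons to the metal, and arrows from neighbouring carbons stand for one side-on hold. Now I can list what sits there. At the start Ru5 carries a dimesityl imidazolidinylidene carbene and two chloride ligands. C3 carries a hydrogen and a methyl group, and it is doubly bonded to Ru5. C1 carries only hydrogens. C6 carries a methylene, and that methylene ends on the ring nitrogen of a quinolone. The quinolone bears an ethyl ester beside its ketone and a chlorine on its benzo ring. I follow the labels from one side of the step to the other. As drawn, C3-C1 forms; the side-on hold of the alkene gives way to a bond from C6 to Ru5. In the end drawing the ring runs from Ru5 to C6, on to C1, on to C3 and back to Ru5. Cl2 and Cl4 both stay on Ru5. Next I note the footing of the numbers. OrbMol v2 (a neural network potential) produced geometries and energies; OrbMol v2 imitates ωB97M-V/def2-TZVPD; a small network taught at this level on similar steps corrected geometries and energies alike. The complex was taken as a singlet throughout.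

The forecaster was given the drawing, the kind of step, the method and a note on the starting form, but no number. The forecaster counted the alkene as the only extra donor on an unsaturated ruthenium centre and took the saturated carbene to push density into that alkene, which favoured the formal oxidation to a metallacycle. It took this kind of closure to be easy, with a modest barrier well under those of alkene uptake or rearrangement. It saw the joining of C3 to the bare methylene C1 as the favourable way round, with little crowding at the new bond. Still, the methyl on C3 and the quinolone-bearing methylene on C6 had to tuck beside a mesityl ring and the chlorides as the ring puckered, and that was to lift the barrier a little above the ethylene case and penalise the product. The electron-poor nitrogen substituent weakened the donation of the alkene but made it a better acceptor, which left the barrier little changed. The new carbon–carbon and metal–carbon bonds were set against ring strain, and that put the product near the start, perhaps slightly uphill. The saddle was placed moderately early to central.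

Now I open the calculation. The measure is gas-phase electronic energy, from the starting form. It gives a barrier that comes to 1.0 kcal/mol. One starting conformer underlies the barrier. For the barrier the guess was 8.0 kcal/mol, 7.0 kcal/mol too high. Where does the step finish? The step ends 5.3 kcal/mol below its start. On end minus start the forecaster gave 1.0 kcal/mol, which is 6.3 kcal/mol too high. I keep the terms of these energies in view. Zero-point energy is left out of the electronic energies. In one direction, forward or back, the barrier lies near the method's error. I leave the energies there and take up the geometry. At the top of the barrier C3-C1 is 2.17 Å, in the final form 1.60 Å. The guess for C3-C1 in the transition state, 2.13 Å, turned out 0.04 Å too short. I walk on round the ring. C6-C1 is 1.36 Å in the starting form, 1.40 Å at the top of the barrier and 1.58 Å in the final form. Ru5-C3 reads 1.84 Å at the top of the barrier, against 1.82 Å in the starting form and 1.95 Å in the final form. Then I check the contacts that remain. Ru5-C6 moves from 2.13 Å at the top of the barrier to 1.94 Å in the final form. Ru5-C1 moves from 2.29 Å at the top of the barrier to 2.20 Å in the final form. Though it is not drawn, at the end C1 is in contact with Ru5. One last angle and I am done with the shape. At the top of the barrier the angle Cl4-Ru5-Cl2 comes to 176°; it is 173° in the starting form and 179° in the final form. I stop at the edge of this step. The other steps of the cycle were left out.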